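Let us begin with what is drawn on the board, `O=C/C=C/C(F)(F)F` and `C1=CCC1`. In labelled form the aldehyde is `FC(F)(F)/[CH:3]=[CH:8]/[CH:5]=[O:1]`: C3 carries the trifluoromethyl group and a hydrogen, C8 is its partner in the carbon-carbon double bond, C5 is the aldehyde carbon, and O1 is the carbonyl oxygen. The chain O1, C5, C8, C3 runs through four atoms, with a double bond at each end. The other molecule, `C1C[CH:7]=[CH:9]1`, is cyclobutene: C7 and C9 are the two alkene carbons, and the rest of its four-membered ring is two methylene groups. On these two reacting carbons we find only hydrogen and the ring.

Now we draw the whole change: `FC(F)(F)/[CH:3]=[CH:8]/[CH:5]=[O:1].C1C[CH:7]=[CH:9]1>>FC(F)(F)[C@@H:3]1[CH:8]=[CH:5][O:1][C@H:7]2CC[C@@H:9]12`. Two bonds form, C3-C9 and O1-C7. A new ring of six atoms closes onto the four-membered ring, running through C3, C8, C5, O1, C7 and C9. Inside it C8-C5 rises to a double bond. C3-C8 drops to a single bond, C5-O1 drops to a single bond, and C9-C7 drops to a single bond.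

Where, then, is the fork? The bonds are the same on both paths, and what we have to tell apart is a name. On the exo path the rest of the dienophile's ring, the ring that holds C9 and C7, points away from the diene's two inner carbons, C8 and C5. On the endo path it points towards them. The exo path ends in `FC(F)(F)[C@@H]1C=CO[C@H]2CC[C@H]21` and the endo path in `FC(F)(F)[C@H]1C=CO[C@H]2CC[C@H]21`, two structures that differ in the configuration at the carbon bearing the trifluoromethyl group.

Which way should the choice go? Here we can tell what a forecaster reasoned from the structures alone. The forecaster reasoned that the trifluoromethyl group on C3 would matter most for this choice. The forecaster thought that the endo approach would bring that group close to the cyclobutane ring, at a real penalty. Some gain for the endo approach could come from the ring lying over the conjugated system, but the forecaster judged that it would be weak. The forecaster judged that the penalty would outweigh that gain. The forecaster expected that the exo path would have the lower barrier, and that the room left between the ring and the substituent would keep the gap in bounds.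

Unless something else is named, barriers are counted from the separated molecules and given in electronic energy, in the gas phase, at ωB97M-V/def2-TZVP//B3LYP-D3(BJ)/def2-SVP. On the ordering of the two barriers, the blind forecast that the exo path would have the lower barrier does not hold: the barrier in electronic energy above the separated molecules at ωB97M-V/def2-TZVP//B3LYP-D3(BJ)/def2-SVP in the gas phase on the endo path, 18.1 kcal/mol, is lower than that on the exo path, 19.6 kcal/mol. The blind forecast of 1.5 kcal/mol for the gap by which the exo path would lie below the other, both barriers taken in electronic energy above the separated molecules at ωB97M-V/def2-TZVP//B3LYP-D3(BJ)/def2-SVP in the gas phase, came out 3.0 kcal/mol too large.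

Let us write the gap itself on the board: the barrier in electronic energy above the separated molecules at ωB97M-V/def2-TZVP//B3LYP-D3(BJ)/def2-SVP in the gas phase of the endo path lies 1.5 kcal/mol below that of the exo path. The endo path is favoured over the exo path, of the paths computed.

We put up the two saddle points next. Each has the reacting atoms in a ring of six, and each is reached from the same pair of separated molecules. We fix our terms for these structures: the bond orders are of Wiberg's kind, in the IAO basis and the charges are IAO charges, at B3LYP-D3(BJ)/def2-SVP. Their place on the way from the starting molecules to the products comes next: the transition state is early in both paths. Now we lay the two structures next to each other, forming bonds and reacting atoms alike: the two paths are about the same in the mean share of their change in bond order that the two forming bonds have made, the charge on C3, the charge on O1, the charge on C9, the charge on C7 and the synchronicity, all at the transition state. One remark on the two forming bonds belongs on the board as well: at the endo transition state, C3-C9 is further along than O1-C7.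

Then we turn to the two products and the molecules they come from: the reaction energy in electronic energy between the separate, relaxed molecules of the two sides at ωB97M-V/def2-TZVP//B3LYP-D3(BJ)/def2-SVP in the gas phase on the exo path, -41.4 kcal/mol, and that on the endo path, -40.7 kcal/mol, are about the same. Another pair of barriers belongs on the board: the barrier in electronic energy above the separated molecules at B3LYP-D3(BJ)/def2-SVP in the gas phase on the endo path, 10.9 kcal/mol, is lower than that on the exo path, 12.0 kcal/mol.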